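`c1(n(c2c(cn[c:1]([CH:6]3[CH2:2][CH2:3][O:4][CH2:5][CH2:7]3)n2)n1)C1CCCC1)Nc1ccc(cc1F)F`

Two ring nitrogens flank C1, the purine carbon that carries the saturated ring, and neither of them bears a hydrogen. On the saturated side, C6 holds C1 and a single hydrogen, with the methylene carbons C2 and C7 on either hand, while the methylene carbons C3 and C5 flank the ring oxygen O4, which lies opposite C6. The full molecule, a purine carrying that ring, a cyclopentyl group on an imidazole nitrogen and a difluorophenylamino group on the carbon next to that nitrogen, appears here: `c1(n(c2c(cn[c:1]([CH:6]3[CH2:2][CH2:3][O:4][CH2:5][CH2:7]3)n2)n1)C1CCCC1)Nc1ccc(cc1F)F`. No bond forms or breaks: this is a tetrahydropyran ring leaving its chair. The moving part is the saturated ring itself, running C7-C5-O4-C3-C2-C6, and the purine, the cyclopentyl group and the phenyl ring all lie outside it. On the phenyl ring, an amine nitrogen makes the link to the purine, one fluorine stands beside that link and the other stands opposite it. The neural network potential OrbMol v2 provided geometries and energies. The drawing leaves several matters open. How does C1 stand on C6 before the ring moves? What shape does the ring take when the motion ends? Does the overall pucker of the ring stay put up to the transition state, or does it change along the way? What must be paid to reach that point, and where does the step come to rest? In the chair, C1 on C6 is equatorial. The ring begins as a chair and finishes as a twist-boat. The total pucker of the ring reads 0.59 Å in the transition structure, against 0.57 Å in the chair and 0.78 Å in the twist-boat. Barriers count from the starting minimum, in gas-phase electronic energy, save where noted. The path out of the chair crosses a saddle point 10.5 kcal/mol above the start in electronic energy, and the thermal treatment gives 9.9 kcal/mol as the free energy of activation at 298 K (low modes after Grimme). The barrier comes from a single starting conformer. The step ends 5.7 kcal/mol above its start in electronic energy. The potential imitates ωB97M-V in def2-TZVPD. The free energy of the step at 298 K comes to 5.5 kcal/mol. Leaving the twist-boat costs 4.8 kcal/mol in electronic energy for the reverse step. Other ways out of this chair, and the other chair, were not computed.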